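Let us begin with what the forecaster had in front of it: the two sides of the step, the bonds that change, the level and the medium, and no number from the calculation. We write that drawing on the board: `C[C:2]1=[C:1](c2ccc(C#N)cc2)[CH2:7][N:9]=[N:8][CH2:6]1>>C[C:2]([C:1](c1ccc(C#N)cc1)=[CH2:7])=[CH2:6].[N:9]#[N:8]`.

The step drawn here, read from left to right, is a retro-Diels-Alder loss of dinitrogen from a 3,6-dihydropyridazine to a diene.

Let us read the left side slowly. The ring has six atoms: C1, C2, C6, N8, N9 and C7. C1 bears the cyanophenyl group and C2 bears a methyl group. Those two carbons share the ring's carbon-carbon double bond. C6 and C7 are methylene carbons, and N8 and N9 share a nitrogen-nitrogen double bond. C7 is joined to C1 and N9, while C6 is joined to C2 and N8. On the right side C7-N9 and C6-N8 are gone, and N8 and N9 leave as dinitrogen. C7-C1 and C2-C6 rise to double bonds, C1-C2 drops to a single bond, and N8-N9 rises to a triple bond. The organic product is a diene with the aryl ring on C1.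

What would somebody make of this with only the drawing to go on? The forecaster reasoned that dinitrogen would be an exceptionally stable fragment to lose. It expected the diene to be further conjugated with the aryl ring. The forecaster concluded that such a driving force would push the transition state toward the reactant side. It judged that the transition state would be early. For the barrier, the forecaster reasoned that cyclic azo compounds of this ring size would lose nitrogen fairly readily. It expected the methyl group and especially the cyanophenyl group to pull the barrier down a little. For the two breaking bonds, the forecaster argued that the developing double bond between C1 and C7 would be better stabilised than the methyl end. It expected C7-N9 to be the longer of the two at the transition state.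

Now we turn to the calculation. Before we write an energy on the board, we fix its meaning: unless something else is named, an energy here is an electronic energy at ωB97M-V/def2-TZVP on geometries from B3LYP-D3(BJ)/def2-SVP in the gas phase, and a barrier is counted from the minimum at the reactant end of the path. The path has a single stage. The saddle point on that path carries a single imaginary frequency of 536i cm-1. For the step as a whole the calculation gives a reaction energy of -35.8 kcal/mol in electronic energy between the minima at the two ends of the path at ωB97M-V/def2-TZVP//B3LYP-D3(BJ)/def2-SVP in the gas phase. For the climb we write down a barrier in electronic energy above the minimum at the reactant end of the path at ωB97M-V/def2-TZVP//B3LYP-D3(BJ)/def2-SVP in the gas phase that comes to 14.5 kcal/mol. The blind forecast of 31.0 kcal/mol for the barrier in electronic energy above the minimum at the reactant end of the path at ωB97M-V/def2-TZVP//B3LYP-D3(BJ)/def2-SVP in the gas phase came out 16.5 kcal/mol too high.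

Next come the two ring bonds that break. We start at the reactant end of the path, with C7-N9 measuring 1.50 Å at the reactant end of the path and C6-N8 measuring 1.50 Å. The optimised saddle point has C7-N9 measuring 1.78 Å at the transition state. The forecast of 2.15 Å for C7-N9 came out 0.37 Å too long. Its partner on the other side of the ring shows C6-N8 measuring 1.91 Å. The forecast of 2.05 Å for C6-N8 came out 0.14 Å too long, which counts as a hit. The forecast that C7-N9 would be the longer of the two at the transition state does not hold: C6-N8 is the longer.

How far have the bonds come? We switch from lengths to bond orders, and here by bond order is meant the Wiberg bond order in the IAO basis, by charge the IAO charge, at B3LYP-D3(BJ)/def2-SVP. The two breaking bonds stand at a C7-N9 bond order of 0.61 at the transition state and a C6-N8 bond order of 0.54. The bond order of C6-N8 at the transition state, 0.54, is smaller than that of C7-N9, 0.61. Around the carbon framework the computed structure has a C7-C1 bond order of 1.25 at the transition state, a C2-C6 bond order of 1.31 and a C1-C2 bond order of 1.46. Between the nitrogens we find an N8-N9 bond order of 2.36.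

We can also follow the nitrogens by their charges. We begin with N8 with a charge of -0.09 e at the reactant end of the path and N9 with a charge of -0.09 e. At the saddle point the board reads N8 with a charge of -0.06 e at the transition state and N9 with a charge of -0.06 e.

The motion across the saddle point divides as follows: C7-N9 makes up 48% of the stretching of the two breaking bonds in the imaginary mode, and C6-N8 makes up 52% of the stretching of the two breaking bonds in the imaginary mode. Measured by bond order, C7-N9 stands at 36% of its change in bond order at the transition state, and C6-N8 stands at 44% of its change in bond order. On average the two breaking bonds stand at 40% of their change in bond order. The blind forecast that the transition state would be early does not hold: the saddle point is central.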